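The 4-pyridyl member: `c1cc(/[N:9]=[CH:2]/[C:6]2=[C:5]([CH3:1])CCC2)ccn1>>c1cc([NH:9]/[CH:2]=[C:6]2/CCC[C:5]2=[CH2:1])ccn1`. The cyclobutyl member: `C1CC(/[N:9]=[CH:2]/[C:6]2=[C:5]([CH3:1])CCC2)C1>>C1CC([NH:9]/[CH:2]=[C:6]2/CCC[C:5]2=[CH2:1])C1`. Taken from left to right as drawn, each of the two reactions is a [1,5] sigmatropic shift of hydrogen from a methyl group, cis to the imine carbon and facing the lone pair of nitrogen, to the nitrogen of a 1-azadiene, giving a dienamine.

Both members share a five-membered carbon ring in which C5 bears the methyl carbon C1 and C6 bears the imine carbon C2, with C2 bonded to N9. The left-hand side of each reaction is the imine, with H1 on C1; the right-hand side is the dienamine, with the former H1 on N9, a methylene end at C1 on the ring atom C5, and C2 joined to the ring atom C6 by a double bond. In both reactions H1-N9 forms and H1-C1 breaks. C1-C5 rises to a double bond, and C6-C2 rises to a double bond. C5-C6 drops to a single bond, and C2-N9 drops to a single bond. The one group that is changed stands on N9, an atom whose bonds change, on each side of each reaction. In the 4-pyridyl member it is a six-membered ring, joined to N9 through the ring carbon opposite its ring nitrogen. In the cyclobutyl member it is a four-membered carbon ring, joined to N9 through one of its ring carbons.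

Both reaction energies are defined alike: the difference between the reactant and the product, each at its lowest located minimum, with the left-hand side subtracted; the four reaction energies are electronic energies, computed for the gas phase; reaction energies are ranked with their signs, the more negative being the lower, and not ranked at 1.0 kcal/mol or less apart; the structures of reactants and products were optimised once, at B3LYP-D3(BJ)/def2-SVP, and both levels use them. The 4-pyridyl member's reaction energy at B3LYP/def2-SVP amounts to 2.1 kcal/mol, the cyclobutyl member's to 7.7 kcal/mol: a difference of 5.6 kcal/mol, and the 4-pyridyl member lies lower. At B3LYP-D3(BJ)/def2-SVP, 1.4 kcal/mol is computed as the reaction energy of the 4-pyridyl member, 6.7 kcal/mol as that of the cyclobutyl member; the two differ by 5.3 kcal/mol, with the 4-pyridyl member the lower. The cyclobutyl member's reaction energy less the 4-pyridyl member's equals the energy of an exchange on paper, in which the cyclobutyl member's reaction runs forwards and the 4-pyridyl member's backwards. The 4-pyridyl member's reaction energy shifts by -0.7 kcal/mol between B3LYP/def2-SVP and B3LYP-D3(BJ)/def2-SVP; the cyclobutyl member's shifts by -1.0 kcal/mol: the difference goes from +5.6 kcal/mol to +5.3 kcal/mol, a change of 0.3 kcal/mol. Within the class (163 counted pairs from 135 reactions), one reaction energy shifts by 0.5 kcal/mol and a pair's difference by 0.3 kcal/mol (median sizes); in eight pairs out of ten the difference changes by 1.1 kcal/mol at most; of 123 pairs with a lower member at B3LYP/def2-SVP, that member is still the lower at B3LYP-D3(BJ)/def2-SVP in 104, the other one in none, and the call is too close in 19; the pairs counted for the class include this pair. On a further pair from this class, take the difference at B3LYP-D3(BJ)/def2-SVP to be its value at B3LYP/def2-SVP: within 1.1 kcal/mol of that value eight times out of ten; the lower member stays the lower in 104 of 123 pairs that can be ranked; a difference changes by 0.3 kcal/mol in the median, a reaction energy on its own shifts by 0.5 kcal/mol: more, though not twice as much; the 1.1 kcal/mol reflects how the differences scatter, not how accurate either level is. Held against that rule, this pair's difference changes by 0.3 kcal/mol, within the rule's 1.1 kcal/mol; and the 4-pyridyl member keeps the lower reaction energy from B3LYP/def2-SVP to B3LYP-D3(BJ)/def2-SVP.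

How often such an estimate holds was counted on some computed cases of the class; for further cases it may hold less often.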